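`COC(=O)[N-:5]/[N+:2](C)=[N:1]/C.CCO[C:6]#[CH:7]`

Which bonds have to be made here, and which broken? Two bonds form, N1-C7 and N5-C6, and none breaks outright in this reaction: `COC(=O)[N-:5]/[N+:2](C)=[N:1]/C.CCO[C:6]#[CH:7]>>CCO[C:6]1=[CH:7][N:1](C)[N:2](C)[N:5]1C(=O)OC`. The step drawn here, read from left to right, is a 1,3-dipolar cycloaddition of an azimine to an alkyne. Now look at what you start with. The azimine is an open chain of three nitrogen atoms, N1, N2 and N5. N1 carries a methyl group and a double bond to N2. N2, the central atom, carries a second methyl group and a formal positive charge. N5 carries a methoxycarbonyl group and a formal negative charge, and a single bond joins it to N2. What about the alkyne? It is ethoxyacetylene, with a triple bond between C6 and C7. C6 carries the ethoxy group, and C7 carries one hydrogen atom. Which end of the chain goes to which carbon? You join N1 to C7, the carbon with the hydrogen atom, and you join N5 to C6, the carbon with the ethoxy group. At the saddle point the reacting atoms form a ring of five atoms. What else do you have to redraw? N1-N2 drops to a single bond, and C7-C6 drops to a double bond. N2-N5 is drawn single on both sides. What is new in the product? It has a ring of five atoms, closed by the bonds N1-C7 and N5-C6. The formal charges on N2 and N5 are gone. N1 and N2 each bear their methyl group, N5 bears the methoxycarbonyl group, C6 bears the ethoxy group, and C7 bears its hydrogen atom. On geometries from B3LYP-D3(BJ)/def2-SVP throughout: electronic energies in the gas phase, with barriers from the separated molecules. At B3LYP/def2-SVP this step's barrier is 13.2 kcal/mol, at B3LYP-D3(BJ)/def2-SVP 5.3 kcal/mol: a move by -7.9 kcal/mol. For that change the class's median is -8.8 kcal/mol over 255 steps computed alike; eight of ten lie between -10.2 kcal/mol and -7.4 kcal/mol; this step lies inside that span. Add the class's median to a barrier at B3LYP/def2-SVP: in eight of ten or more of these steps the sum lay within 1.4 kcal/mol of the barrier at B3LYP-D3(BJ)/def2-SVP; on a next step of the class allow for as much. For this step too the sum came within the allowance: 4.4 kcal/mol, 0.9 kcal/mol from its barrier at B3LYP-D3(BJ)/def2-SVP. B3LYP-D3(BJ)/def2-SVP puts this step's barrier too low: on the same geometries ωB97M-V/def2-TZVP gives 12.9 kcal/mol.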